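The forecaster thought at once of a shift of an acetyl group along a three-carbon unit. The reactant `C=[C:8]=[C:9](C)[CH2:6][C:2](C)=O` carries that group on the methylene carbon C6, which is joined to C9. C9 bears a methyl group and is doubly bonded to C8, and C8 is doubly bonded in turn to a terminal methylene carbon. In the product `C=[C:8]([C:2](C)=O)[C:9](C)=[CH2:6]` the carbonyl carbon C2 sits on C8 instead. Read off the drawings, C2-C8 forms and C2-C6 breaks. C9-C6 rises to a double bond, and C8-C9 drops to a single bond. The atoms C2, C6, C9 and C8 are the ones that take part.

The forecaster reasoned that the migrating carbon would have to bridge C6 and C8 at once. It reasoned that partial bonding to both ends would force the cumulated double bonds to bend and would demand a compact arrangement. In the forecaster's view the carbonyl group on C2 could help by letting the migrating carbon take on some radical or cationic character, and the methyl groups might support positive character at C9. The forecaster judged that none of this would remove the cost of breaking a strong carbon-carbon single bond before the new one is well formed. A high barrier was therefore expected. For the geometry, the forecaster expected both partial bonds to C2 to be long and of like length, with the breaking bond guessed the shorter of the two. The forecaster argued that an energy-releasing step should lean toward the reactant side. From partial bonds of almost equal weight the forecaster concluded that the transition state would be central.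

The geometry of the optimised saddle point comes first. There the reacting atoms form a ring of four atoms, and the path runs in one stage. The new bond ends as C2-C8 measuring 1.51 Å at the product end of the path. On the way the calculation finds C2-C8 measuring 2.00 Å at the transition state. On this length, the forecast of 2.20 Å for C2-C8 was 0.20 Å too long. The bond that is given up starts as C2-C6 measuring 1.53 Å at the reactant end of the path. The saddle point has C2-C6 measuring 2.03 Å at the transition state. The forecast of 2.10 Å for C2-C6 was 0.07 Å too long, which counts as a hit. Set side by side, C2-C8 at the transition state, 2.00 Å, and C2-C6, 2.03 Å, are about the same.

The next question is how far each bond has come, and it needs a measure beyond distance. Throughout, bond orders are Wiberg bond orders in the IAO basis and charges are IAO charges, at B3LYP-D3(BJ)/def2-SVP. The two bonds to the migrating carbon show a bond order of 0.41 for C2-C8 at the transition state and a bond order of 0.44 for C2-C6. The carbon frame between C6 and C8 shows a bond order of 1.25 for C9-C6 and a bond order of 1.28 for C8-C9. Counted against the full change of each bond, C2-C8 stands at 39% of its change in bond order, while C2-C6 stands at 55% of its change in bond order. For the pair, on average the two forming and breaking bonds stand at 47% of their change in bond order. As to where the saddle point lies along the path, the blind forecast that the transition state would be central holds: this is a central transition state.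

The charges tell how the electrons are spread over the migrating carbon and its two partners. The carbonyl carbon carries 0.39 e on C2 at the reactant end of the path and 0.38 e on C2 at the transition state. The methylene carbon that it leaves has -0.29 e on C6 at the reactant end of the path and -0.37 e on C6 at the transition state. The carbon that receives it has 0.00 e on C8 at the reactant end of the path and -0.08 e on C8 at the transition state.

What remains is the energy. For all that follows, the level is ωB97M-V/def2-TZVP//B3LYP-D3(BJ)/def2-SVP in the gas phase and the energies are given in electronic energy, unless something else is named; a barrier is counted from the minimum at the reactant end of the path. Between the two ends the computation yields a reaction energy in electronic energy between the minima at the two ends of the path at ωB97M-V/def2-TZVP//B3LYP-D3(BJ)/def2-SVP in the gas phase that comes to -10.6 kcal/mol. For the climb to the saddle point, the geometry's own method gives a 59.0 kcal/mol barrier in electronic energy above the minimum at the reactant end of the path at B3LYP-D3(BJ)/def2-SVP in the gas phase. A second functional on the same geometries gives a 61.0 kcal/mol barrier in electronic energy above the minimum at the reactant end of the path at M06-2X/def2-TZVP//B3LYP-D3(BJ)/def2-SVP in the gas phase. The reference method puts the four-atom ring at a 61.8 kcal/mol barrier in electronic energy above the minimum at the reactant end of the path at ωB97M-V/def2-TZVP//B3LYP-D3(BJ)/def2-SVP in the gas phase. The blind forecast of 40.0 kcal/mol for the barrier in electronic energy above the minimum at the reactant end of the path at ωB97M-V/def2-TZVP//B3LYP-D3(BJ)/def2-SVP in the gas phase was 21.8 kcal/mol too low.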